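Look at what sits on and next to the reacting atoms of this step: `N#C[C:6]1=[C:1](c2ccccc2F)[C@H:4]2O[C@@H:8]1[CH:2]=[CH:7]2>>N#C[c:6]1[c:1](-c2ccccc2F)[cH:4]o[cH:8]1.[CH:7]#[CH:2]`. As drawn, from left to right, this step is a retro-Diels-Alder loss of an alkyne from a 7-oxanorbornadiene to a furan. What do you see at C4 and C8? Each of these two carbons carries one hydrogen and the bridging oxygen, and each is bonded to one carbon of each carbon-carbon double bond in the reactant: C4 to C1 and C7, C8 to C6 and C2. And what do those double bonds carry? In C1-C6, C1 bears a phenyl ring with a fluorine ortho to the point of attachment, and C6 bears the cyano group. In C2-C7, each carbon bears one hydrogen and no other group. The reactant is one bicyclic molecule: a six-membered carbon ring, C4, C1, C6, C8, C2, C7, with the oxygen bridging C4 and C8. Which bonds are gone on the product side? You lose C4-C7 and C8-C2, two bonds in all. Which are new? Between atoms that stand apart in the reactant, none appears. What do you have on the right, then? One product is acetylene, made of C2, C7 and their hydrogens, in which C2-C7 is a triple bond. The other is the furan, a five-membered ring of C4, C1, C6, C8 and the oxygen. Written with alternating bonds, C4-C1 rises to a double bond, C6-C8 rises to a double bond, and C1-C6 drops to a single bond. A reaction energy is the difference between the separate, relaxed molecules of the two sides; the energies are electronic, in the gas phase; the geometries come from B3LYP-D3(BJ)/def2-SVP and stay the same at both levels. From B3LYP-D3(BJ)/def2-SVP to B3LYP-D3(BJ)/def2-TZVP this step's reaction energy goes from 19.4 kcal/mol to 15.0 kcal/mol; the shift is -4.4 kcal/mol. In this class, with 242 steps counted, the shift has its median at -4.5 kcal/mol; -6.1 kcal/mol to -3.8 kcal/mol holds eight of ten; this step, one of those counted, lies inside that span. Given a further step of the class, the reaction energy at B3LYP-D3(BJ)/def2-TZVP is estimated as the one at B3LYP-D3(BJ)/def2-SVP less 4.5 kcal/mol; 1.6 kcal/mol is the margin (how far that span reaches from its median); the margin tells how well the one level can stand in for the other in this class, not how accurate either is. Worked on this step, 19.4 kcal/mol less 4.5 kcal/mol makes 14.9 kcal/mol, where B3LYP-D3(BJ)/def2-TZVP gives 15.0 kcal/mol, a gap of 0.1 kcal/mol, inside the margin.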